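`Fc1cc(F)c[n:9]c1.CC(C)[C:6](=[O:4])[O:2][OH:8]`

Reading the drawing, two fluorines sit on the pyridine ring, each on a ring carbon one atom removed from the ring nitrogen N9, and an isopropyl group sits on C6, the carbonyl carbon of the peracid; the change as drawn is `Fc1cc(F)c[n:9]c1.CC(C)[C:6](=[O:4])[O:2][OH:8]>>Fc1cc(F)c[n+:9]([O-:8])c1.CC(C)[C:6]([OH:4])=[O:2]`. As drawn, from left to right, this step is an oxidation of a pyridine at nitrogen to its N-oxide by a peracid. On the left stand two neutral molecules. In the pyridine, N9 is a ring atom with no substituent of its own. In the peracid, O4 is double-bonded to C6, O2 is single-bonded to C6, a single bond joins O2 to O8, and H8 sits on O8, so the chain ends in a hydrogen on the outer oxygen. On the right stand the same ring with an oxygen on its nitrogen and a carboxylic acid. The peracid brings three oxygens, and the carboxylic acid holds two of them, O2 and O4. The new bond N9-O8 places the outer oxygen on the ring nitrogen, and O8-O2 breaks. The product ring is drawn with a formal plus charge on N9 and a formal minus charge on O8. O8-H8 breaks as well, and H8-O4 is a new bond, which places the hydrogen on the oxygen that was the carbonyl oxygen of the peracid. At C6 the drawing changes too: C6-O4 drops to a single bond, and O2-C6 rises to a double bond. Throughout this class two molecules become two others; everything here is at B3LYP-D3(BJ)/def2-SVP in the gas phase, the geometries and harmonic frequencies too; a reaction energy here is the product side's energy less the reactant side's, taken between the separate, relaxed molecules of the two sides; ideal gases, 1 atm for each species, 298.15 K: so the free energies are defined; the entropy term is the step's change of entropy times minus the temperature, and entropy that is lost gives that term a plus sign. This step's reaction energy: -23.4 kcal/mol in electronic energy, -22.3 kcal/mol in free energy; the correction is +1.1 kcal/mol. By itself the entropy term is +0.8 kcal/mol: no molecule is gained or lost, so almost none of the free motion becomes vibration, or vibration free motion; beside the entropy term stands +0.3 kcal/mol of zero-point energy and thermal enthalpy. Across all classes, over 2,488 computed steps in which two molecules become two others (none larger than 24 non-hydrogen atoms), the corrections have +1.9 kcal/mol as their median, and four in five of them lie from -0.1 kcal/mol to +3.9 kcal/mol; without a class to go by, the rule by the count of molecules gives the estimate: the electronic reaction energy itself, with a margin of 3.9 kcal/mol. A step run backwards has the opposite correction, though, so that estimate holds only for steps like those counted. In this class by itself 58 steps are counted: a median correction of +1.0 kcal/mol, with four in five from +0.8 kcal/mol to +1.7 kcal/mol; the step told here stands inside that range. Knowing the class sharpens the estimate: add 1.0 kcal/mol to the electronic reaction energy of a further step to reach the one in free energy, margin 0.7 kcal/mol, that range's farthest reach from its median, which covers at least four in five of the counted steps; what the margin covers is the correction's spread, not the error of a reaction energy; this class's margin exceeds half of its median correction (0.7 kcal/mol against 1.0 kcal/mol): four in five counted steps are corrected the same way, by anything from +0.8 kcal/mol to +1.7 kcal/mol, so the class's rule gives the sign rather than the amount. Worked on this step, the rule by the count of molecules keeps -23.4 kcal/mol; the calculation has -22.3 kcal/mol; the two lie 1.1 kcal/mol apart, inside the count's margin of 3.9 kcal/mol. The class's rule, worked likewise: -23.4 kcal/mol plus 1.0 kcal/mol gives -22.4 kcal/mol, and that lies 0.1 kcal/mol from the computed -22.3 kcal/mol, inside the class's margin of 0.7 kcal/mol; here the class's rule comes nearer.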